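Notes on this step: `Clc1ccc(/[CH:3]=[S+:7]/[O-:4])cc1.C[C:2]#[C:6]CC#N>>C[C:2]1=[C:6](CC#N)[C@@H:3](c2ccc(Cl)cc2)[S:7][O:4]1`.

The forecaster pictured C3, S7 and O4 as a three-atom dipole and C2 and C6 as the pair adding across its ends. The step drawn here, read from left to right, is a 1,3-dipolar cycloaddition of a sulfine (a thiocarbonyl oxide) to an alkyne. Partner A is `[O-:4]/[S+:7]=[CH:3]/c1ccc(Cl)cc1`, which bears C3, O4 and S7, and partner B is `C[C:2]#[C:6]CC#N`, which bears C2 and C6. Reading the drawing: the chlorophenyl group sits on C3, the methyl group on C2 and the cyanomethyl group on C6. C3-C6 and O4-C2 form, and the product holds a five-membered ring of C2, C6, C3, S7 and O4. C3-S7 drops to a single bond. C6-C2 is drawn triple on the left and double on the right.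

The forecaster judged partner B a poor dipolarophile. It reasoned that the triple bond must bend appreciably to reach the transition state. It also reasoned that no strong acceptor is conjugated to that bond. The forecaster argued that the cyanomethyl group withdraws electron density only inductively. It thought C6 would be the slightly more electron-poor alkyne carbon and would pair with a nucleophilic C3. The methyl group on C2 was expected to be a weak donor and to pair with O4. The forecaster judged this electronic bias to be mild. The barrier was expected to be typical of an unactivated partner, and it should not be a low one.

For the geometry, the carbon-oxygen bond was expected to be intrinsically shorter, so the two forming distances should be similar. The carbon-oxygen distance should come out a little shorter than the carbon-carbon one. Both bonds should be only partly made at the transition state. The alkyne should have bent and should still be short of pyramidal, and the transition state should sit centrally along the path.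

Now the calculation. The level is ωB97M-V/def2-TZVP//B3LYP-D3(BJ)/def2-SVP in the gas phase and the energies are given in electronic energy, unless something else is named; a barrier is counted from the separated molecules. Getting over the saddle point costs a barrier of 16.9 kcal/mol in electronic energy above the separated molecules at ωB97M-V/def2-TZVP//B3LYP-D3(BJ)/def2-SVP in the gas phase. The blind forecast of 21.0 kcal/mol for the barrier in electronic energy above the separated molecules at ωB97M-V/def2-TZVP//B3LYP-D3(BJ)/def2-SVP in the gas phase came out 4.1 kcal/mol too high.

What does that saddle point look like? Here the reacting atoms form a ring of five atoms. The optimised structure has a single imaginary frequency of 414i cm-1, and the path has a single stage. One new bond stands at a C3-C6 distance of 2.23 Å at the transition state. The forecast of 2.25 Å for C3-C6 came out 0.02 Å too long, which counts as a hit. The other comes in with an O4-C2 distance of 2.15 Å. The forecast of 2.15 Å for O4-C2 came out exactly right, which counts as a hit. The finished ring has a C3-C6 distance of 1.52 Å at the product end of the path and an O4-C2 distance of 1.36 Å, and the whole step comes to a -55.5 kcal/mol reaction energy in electronic energy between the separate, relaxed molecules of the two sides at ωB97M-V/def2-TZVP//B3LYP-D3(BJ)/def2-SVP in the gas phase. On the orbital side, the gap from the HOMO of partner B to the LUMO of partner A at B3LYP-D3(BJ)/def2-SVP, 4.7 eV, is smaller than the gap from the HOMO of partner A to the LUMO of partner B at B3LYP-D3(BJ)/def2-SVP, 6.6 eV.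

Last question: how far along is the saddle point? Bond orders are Wiberg bond orders in the IAO basis and charges are IAO charges, at B3LYP-D3(BJ)/def2-SVP. The two forming bonds show a C3-C6 bond order of 0.33 at the transition state and an O4-C2 bond order of 0.29. Around them sit a C3-S7 bond order of 1.28, a C6-C2 bond order of 2.41 and an O4-S7 bond order of 1.15. C3-C6 has covered 33% of the way to its product bond order, and O4-C2 has covered 27% of the way to its product bond order. On average the two forming bonds stand at 30% of their change in bond order, with a synchronicity of 0.89 at the transition state. The blind forecast that the transition state would be central does not hold: this is an early transition state.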